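`Brc1ccc(-c2cc[c:2]([N:1]=[N+:3]=[N-:6])[n:7]c2)cc1`

A: One bond has to be made, N7-N6, and none has to be broken, in this step: `Brc1ccc(-c2cc[c:2]([N:1]=[N+:3]=[N-:6])[n:7]c2)cc1>>Brc1ccc(-c2cc[c:2]3[n:1][n:3][n:6][n:7]3c2)cc1`. The step drawn here, read from left to right, is an azide-tetrazole ring closure.

B: Read the labels for me. Which atoms carry the chain of nitrogens?

A: C2 is the ring carbon that bears the chain. N1 is bonded to C2, N3 is the middle atom with a formal plus charge, and N6 is the end atom with a formal minus charge. N7 is the ring nitrogen bonded to C2.

B: So a bond from N6 to N7 closes a ring. How large is it?

A: C2, N1, N3, N6 and N7 make a ring of five atoms, and it shares C2 and N7 with the six-membered ring. The formal charges of the left side are gone on the right. The bromophenyl group stays on the six-membered ring on both sides, and none of its atoms carries a label.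

B: Does anything besides N7-N6 change?

A: One convention first: bond orders are Wiberg bond orders in the IAO basis. With that in hand, the calculation has the bond order of C2-N1 going up and that of N3-N6 going down, and both pairs of atoms stay bonded on both sides of the arrow.

B: Then the path. What are the energies counted against?

A: Barriers are counted from the minimum at the reactant end of the path; unless something else is named they are given in electronic energy, in the gas phase, at B3LYP-D3(BJ)/def2-SVP.

B: Which atoms do we watch on the way?

A: N7 and N6. In the calculation, at 24% of the stretch of the path in which the bonds change the electronic energy at B3LYP-D3(BJ)/def2-SVP in the gas phase is 18.8 kcal/mol above the minimum at the reactant end of the path, with N7-N6 at 2.22 Å (bond order 0.22).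

B: Where does the transition state lie?

A: The transition state comes at 48% of the stretch of the path in which the bonds change, and judged by how far the bond changes have come, the transition state is early.

B: How high does it stand?

A: The calculation puts the climb at a barrier of 20.8 kcal/mol in electronic energy above the minimum at the reactant end of the path at B3LYP-D3(BJ)/def2-SVP in the gas phase, beside a barrier of 20.3 kcal/mol in electronic energy above the minimum at the reactant end of the path at ωB97M-V/def2-TZVP//B3LYP-D3(BJ)/def2-SVP in the gas phase.

B: How many stages does the path have?

A: The path runs in one stage.

B: Where on the stretch does N7-N6 reach its midway mark?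

A: N7-N6 is half changed at 60% of the stretch of the path in which the bonds change.

B: And N7 and N6 toward the close of the stretch?

A: Look at N7-N6 once more: at 96% of the stretch of the path in which the bonds change the electronic energy at B3LYP-D3(BJ)/def2-SVP in the gas phase is 7.2 kcal/mol above the minimum at the reactant end of the path, with N7-N6 at 1.45 Å (bond order 1.08). At 96% of that stretch the path is not yet at its end: the energy there lies 5.3 kcal/mol above the minimum at the product end of the path. The step has a 1.9 kcal/mol reaction energy in electronic energy between the minima at the two ends of the path at B3LYP-D3(BJ)/def2-SVP in the gas phase. On the same geometries the more reliable ωB97M-V/def2-TZVP gives this step a reaction energy of -4.0 kcal/mol. In electronic energy the step is therefore downhill, not uphill.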